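The cyclopropyl member: `C[c:7]1[n:1][n:5][cH:8][n:4][n:2]1.O=[N+]([O-])/[CH:6]=[CH:11]/C1CC1>>C[C@@:7]12[N:1]=[N:5][C@@H:8]([N:4]=[N:2]1)[C@H:11](C1CC1)[C@H:6]2[N+](=O)[O-]`

The ethyl member: `C[c:7]1[n:1][n:5][cH:8][n:4][n:2]1.CC/[CH:11]=[CH:6]/[N+](=O)[O-]>>CC[C@@H:11]1[C@H:8]2[N:5]=[N:1][C@:7](C)([N:2]=[N:4]2)[C@H:6]1[N+](=O)[O-]`

Taken from left to right as drawn, each of the two reactions is a Diels-Alder reaction of an azine with an alkene or allene.

One swap separates the two: the group on C11 is cyclopropyl in the cyclopropyl member and ethyl in the ethyl member. Left-hand side, both members: a six-membered ring of four nitrogens and two carbons, plus an open-chain alkene with a nitro group at one end. Ring labels run C7, N1, N5, C8, N4, N2; C7 carries a methyl group and C8 a hydrogen. The alkene double bond joins C6, which carries the nitro group, to C11, which carries the varied group. Right-hand side, both members: one bicyclic molecule with C7 and C8 as bridgeheads, linked by three two-atom bridges: N1-N5, N2-N4 and C6-C11. The new bonds are C7-C6 and C8-C11, two of them, drawn on the right-hand side alone. Nothing breaks outright as drawn. C6-C11 drops to a single bond, and so do C7-N1, C7-N2, N4-C8 and N5-C8. N1-N5 and N2-N4 each rise to a double bond. The varied group sits directly on C11 on both sides, so it stands on an atom whose bonds change: an alkene carbon on the left, a bridge carbon bonded to C6 and C8 on the right.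

Either member's reaction energy is a difference between the separate, relaxed molecules of the two sides: right-hand side less left-hand side; which member has the lower, that is the more negative, reaction energy is said only for differences above 1.0 kcal/mol; the four numbers rest on the structures optimised at B3LYP-D3(BJ)/def2-SVP; gas phase and electronic energy are common to the four reaction energies.

The cyclopropyl member's reaction energy at B3LYP/def2-SVP amounts to -5.7 kcal/mol, the ethyl member's to -7.6 kcal/mol, so that the ethyl member lies 1.9 kcal/mol lower.

At B3LYP-D3(BJ)/def2-SVP the reaction energy of the cyclopropyl member is -17.1 kcal/mol and that of the ethyl member -18.8 kcal/mol, so that the ethyl member lies 1.7 kcal/mol lower.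

On paper, the ethyl member's reaction forwards and the cyclopropyl member's backwards add up to an exchange, whose energy is the ethyl member's reaction energy less the cyclopropyl member's.

The cyclopropyl member's reaction energy shifts by -11.4 kcal/mol between B3LYP/def2-SVP and B3LYP-D3(BJ)/def2-SVP; the ethyl member's shifts by -11.2 kcal/mol; the difference was -1.9 kcal/mol and becomes -1.7 kcal/mol: a change of 0.2 kcal/mol.

In this class, where 319 pairs of 277 reactions are counted, 1.0 kcal/mol is the median size of a difference's change, 10.3 kcal/mol that of a reaction energy's shift; in eight pairs out of ten the change is 2.0 kcal/mol or less; a lower member can be named at B3LYP/def2-SVP in 261 pairs: at B3LYP-D3(BJ)/def2-SVP the same member is lower in 209, the other in 1, and the call is too close in 51; this pair is one of the pairs counted for the class.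

If a further pair from the class is to be judged, no correction is applied: the difference at B3LYP/def2-SVP is taken over at B3LYP-D3(BJ)/def2-SVP, and eight times out of ten that misses by 2.0 kcal/mol or less; the ranking is kept in 209 of 261 ranked pairs; for a single reaction energy the median shift is 10.3 kcal/mol: at least twice a difference's 1.0 kcal/mol; the 2.0 kcal/mol reflects how the differences scatter, not how accurate either level is.

Carried over unchanged, this pair's difference would be off by 0.2 kcal/mol, within the 2.0 kcal/mol allowed; at B3LYP/def2-SVP as at B3LYP-D3(BJ)/def2-SVP, the lower reaction energy belongs to the ethyl member.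

How often such an estimate holds was counted on some computed cases of the class; for further cases it may hold less often.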